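`Fc1cccc([C@@H:2]2[CH:9]=[CH:3][O:4]2)c1`

Notes to self, reading the drawing: a phenyl group with fluorine meta to its point of attachment sits on C2, which also carries one hydrogen and is bonded to O4 and C9. The step as drawn: `Fc1cccc([C@@H:2]2[CH:9]=[CH:3][O:4]2)c1>>Fc1cccc(/[CH:2]=[CH:9]\[CH:3]=[O:4])c1`. The step drawn here, read from left to right, is a four-electron ring opening of a 2H-oxete. The reactant is a four-membered ring of three carbons and one oxygen, and the aryl group is its only substituent. C9 and C3 each carry one hydrogen, and a double bond joins them. The product is an open-chain unsaturated aldehyde, with C3 as the aldehyde carbon and the aryl group at the other end of the chain. O4-C2 breaks. O4-C3 rises to a double bond. C9-C2 rises to a double bond. C3-C9 drops to a single bond. The aryl group and C3 stand cis across the double bond between C2 and C9, as drawn. C2 is a stereocentre in the reactant and has lost that status in the product. The barriers told here are electronic energies, all at B3LYP-D3(BJ)/def2-SVP; no structure was relaxed in a solvent model: each such model acts on the gas-phase geometries as they are; a barrier is counted from the reactant at its lowest located minimum. This step's barrier stands at 24.3 kcal/mol in the gas phase and at 23.3 kcal/mol in a conductor-like polarizable continuum model of toluene: a change of -1.0 kcal/mol. In the class as counted, 318 steps, this change of medium moves the barrier by -0.9 kcal/mol in the median; -1.3 kcal/mol to -0.4 kcal/mol covers eight of ten steps; this step is one of the counted; it lies within that span. When a further step of the class is taken up, the estimate of the barrier in the conductor-like model of toluene is the value in the gas phase less 0.9 kcal/mol, the margin being 0.5 kcal/mol (so far does the span reach from its median); the margin is on the shift alone, not on how true the continuum model is; more than half of the median shift is margin here (0.5 kcal/mol of 0.9 kcal/mol): the direction carries to a further step, the size much less so. Taking this step as the case, 24.3 kcal/mol less 0.9 kcal/mol is 23.4 kcal/mol; in the conductor-like model of toluene the calculation finds 23.3 kcal/mol, and that leaves 0.1 kcal/mol, inside the margin; with nothing taken off the gap would be 1.0 kcal/mol.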